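`[Au+:4]<-1(<-[P:3](c2ccccc2)(C)C)<-[C:1](c2cc(-c3ccc4nc(NC(=O)C)sc4c3)cnc2[NH2:5])#[C:2]1C`

Next to the gold sit a phosphorus atom, P3, and the alkyne carbons C1 and C2, held side-on. The step runs like this: `[Au+:4]<-1(<-[P:3](c2ccccc2)(C)C)<-[C:1](c2cc(-c3ccc4nc(NC(=O)C)sc4c3)cnc2[NH2:5])#[C:2]1C>>[Au:4](<-[P:3](c1ccccc1)(C)C)[C:1]1c2cc(-c3cc4sc(NC(C)=O)nc4cc3)cnc2[NH2+:5][C:2]=1C`. At the start Au4 bears dimethylphenylphosphine. C1 sits on a pyridine ring, the next ring carbon bears the amino nitrogen N5, and C2 carries a methyl group. The pyridine also bears a benzothiazole with an acetamide group. The step is the closure of a five-membered ring by a neighbouring heteroatom on a gold-bound alkyne. As the drawing has it, C2-N5 forms, and Au4-C2 breaks. Both geometries and energies were taken from a neural network potential, OrbMol v2. The whole carries one positive charge overall, with no counterion.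

The forecaster had the structures, the type of step, the method and a remark on the start, but no number. The forecaster took this cationic gold fragment, with its electron-rich phosphine, for a moderately strong acceptor, and it saw the aryl group on C1 and the methyl on C2 polarising the alkyne. It reasoned that the methyl side could carry positive charge and that the tether led N5 to C2, so gold had to slip towards C1 and end as a sigma-bound vinyl gold. It judged N5 a poor nucleophile, its lone pair conjugated with an electron-poor pyridine ring, and it saw an endo closure in which a rigid aromatic tether held N5 well away from the far alkyne carbon while the linear alkyne bent strongly within the new ring; both points argued for a sizeable barrier. It pictured the product as a ring ammonium with a tetrahedral nitrogen, unrelieved by proton loss, lacking aromatic pyrrole character and holding its charge beside an electron-poor ring. A new carbon-nitrogen sigma bond and a strong gold-carbon sigma bond, it reasoned, fell just short of paying for the lost alkyne pi bond, the lost conjugation and the ring strain, which left a mildly uphill step. It expected such an uphill step to have a somewhat late saddle, with C2-N5 still well above its final length and Au4-C2 well stretched as gold slid onto C1.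

OrbMol v2 imitates ωB97M-V/def2-TZVPD, and a small network trained at this level on similar steps corrected its electronic energies. The electronic energies hold no zero-point energy. Counting starts at the starting form, in gas-phase electronic energy, if nothing else is said. The path climbs to a saddle point 14.6 kcal/mol above the start in electronic energy. The path started from one initial conformer. The guess for the barrier in electronic energy, 20.0 kcal/mol, turned out 5.4 kcal/mol too high. The second minimum sits 8.7 kcal/mol below the first in electronic energy. The guess for the end minus the start in electronic energy, 6.0 kcal/mol, lay 14.7 kcal/mol too high. The same profile carries a return barrier of 23.3 kcal/mol in electronic energy. The thermal terms stem from the potential without the correction. This step has a free energy barrier of 15.5 kcal/mol at 298 K and one atmosphere (low modes after Grimme). In free energy at 298 K, end minus start is -4.1 kcal/mol.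

The geometry comes next. C2-N5 is 2.31 Å at the top of the barrier and 1.51 Å in the final form. On C2-N5 in the transition structure the forecaster said 1.90 Å, which is 0.41 Å too short. Au4-C2 is 2.76 Å at the top of the barrier, against 2.30 Å in the starting form and 3.06 Å in the final form. The guess for Au4-C2 at the saddle point, 2.75 Å, was 0.01 Å too short. At the top of the barrier Au4-C1 stands at 2.11 Å; it is 2.28 Å in the starting form and 2.07 Å in the final form. C1-C2 runs from 1.23 Å in the starting form to 1.26 Å at the top of the barrier and to 1.34 Å in the final form. In the starting form the angle Au4-C1-C2 is 76°, at the top of the barrier 107°, in the final form 127°. The angle P3-Au4-C1 is 175° at the top of the barrier and 179° in the final form. Au4-P3 is 2.31 Å in the starting form, 2.30 Å at the top of the barrier and 2.31 Å in the final form. The other steps of the cycle were not computed.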